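`C[C:8]([CH3:9])=[C:10](C)[CH-:5][N+:7]#[C:2]c1ccc(F)cc1>>C[C:8](=[CH2:9])/[C:10](C)=[CH:5]\[N:7]=[CH:2]\c1ccc(F)cc1`

`C[C:8]([CH3:9])=[C:10](C)[CH-:5][N+:7]#[C:2]C#N>>C[C:8](=[CH2:9])/[C:10](C)=[CH:5]\[N:7]=[CH:2]\C#N`

The two reactions drawn here belong to one class: read from left to right, each is a [1,6] shift of hydrogen from a methyl group, cis to the dipole on the far carbon of the vinyl group, to the nitrile carbon of a C-vinyl nitrile ylide, giving a 2-azatriene.

What stays the same in both reactions is the whole reacting frame. Each starting molecule is a nitrile ylide: C2 is triple-bonded to N7, which carries the positive charge, and N7 is bonded to C5, a carbon with one hydrogen and the negative charge. C5 is joined to C10, which holds a methyl group and is double-bonded to C8. C8 holds two methyl groups, and one of them is the reacting one: its carbon is C9, and one of its hydrogens is H9.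

In the 4-fluorophenyl member and the cyano member alike, the drawing shows one hydrogen changing places. H9-C9 breaks and H9-C2 forms. C9-C8 rises to a double bond, C8-C10 drops to a single bond and C10-C5 rises to a double bond, while the triple bond at the nitrile carbon is drawn as a double bond on the product side. The formal charges are gone in the products.

The one group that is changed sits directly on C2, the atom that forms the new bond to H9. In the 4-fluorophenyl member it is a benzene ring with fluorine at the position opposite C2; in the cyano member it is a carbon triple-bonded to nitrogen. Each product is an open chain of six atoms from C9 to C2 with three double bonds, and C2 bears the former H9 beside the changed group.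

The kind of energy and the medium stay the same throughout: electronic energy, in the gas phase; one set of geometries, from B3LYP-D3(BJ)/def2-SVP, serves both levels; which barrier is the lower is said only for gaps over 1.0 kcal/mol; either member's barrier starts from the reactant at its lowest located minimum.

The 4-fluorophenyl member's barrier stands at 15.6 kcal/mol and the cyano member's at 17.5 kcal/mol at M06-2X/def2-TZVP, a gap of 1.9 kcal/mol with the 4-fluorophenyl member as the lower.

The barriers at ωB97M-V/def2-TZVP are 14.7 kcal/mol for the 4-fluorophenyl member and 16.6 kcal/mol for the cyano member, a gap of 1.9 kcal/mol with the 4-fluorophenyl member as the lower.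

Going from M06-2X/def2-TZVP to ωB97M-V/def2-TZVP, the barrier of the 4-fluorophenyl member moves by -0.9 kcal/mol, that of the cyano member by -0.9 kcal/mol; the gap, the cyano member's barrier less the 4-fluorophenyl member's, stays at +1.9 kcal/mol: unchanged to the tenth.

Over 123 counted pairs, made of 113 reactions of this class, 0.9 kcal/mol is the median size of a barrier's move and 0.1 kcal/mol that of a gap's; eight of ten gaps move by 0.4 kcal/mol or less; where the gap is called at M06-2X/def2-TZVP, in 40 pairs, the order holds at ωB97M-V/def2-TZVP in 38, turns in none and is too close to call in 2; the class's count takes in this pair too.

For a further pair of this class, the gap at ωB97M-V/def2-TZVP is estimated as the gap at M06-2X/def2-TZVP, plus or minus 0.4 kcal/mol in eight cases of ten; a barrier by itself moves by 0.9 kcal/mol in the median, at least twice as far as a gap (0.1 kcal/mol); none of these numbers says how accurate either level is.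

This pair's own move of the gap, 0.0 kcal/mol, lies within the 0.4 kcal/mol that covers eight cases of ten; the pair's order holds: the 4-fluorophenyl member has the lower barrier at M06-2X/def2-TZVP and at ωB97M-V/def2-TZVP.

How often such an estimate holds was counted on some computed cases of the class; for further cases it may hold less often.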